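Look at the two molecules on the board, the dipole `C/[N+:6]([CH2-:8])=[CH:2]\C` and the alkene `C/[CH:4]=[CH:3]\OC(F)(F)F`. All four paths in today's case start from this one pair, and what differs between them is how the pair joins. The dipole has N6 in the middle, a methylene end at C8 and a methyl group on C2. The alkene has the trifluoromethoxy group on C3 and a methyl group on C4. What can these two do? Each end of the dipole takes one alkene carbon, and a ring of five atoms closes around N6.

How many ways are there to pair the carbons? Two. One pairing forms C2-C4 and C8-C3, and path 2 takes it: `C/[N+:6]([CH2-:8])=[CH:2]\C.C/[CH:4]=[CH:3]\OC(F)(F)F>>C[N:6]1[CH2:8][C@H:3](OC(F)(F)F)[C@H:4](C)[C@H:2]1C`. The other forms C2-C3 and C8-C4, and path 4 takes it: `C/[N+:6]([CH2-:8])=[CH:2]\C.C/[CH:4]=[CH:3]\OC(F)(F)F>>C[N:6]1[CH2:8][C@@H:4](C)[C@@H:3](OC(F)(F)F)[C@@H:2]1C`. On each path C3-C4 drops to a single bond, and C2-N6 drops to a single bond as well. Path 1 makes the same two bonds as path 2, and path 3 the same two as path 4. What tells the members of each couple apart? Their names: path 2 and path 4 are exo, path 1 and path 3 are endo.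

That leaves you with three open questions. How far have the new bonds come at each transition state? What barrier does each path show? And what in the geometry sets the paths apart?

Progress needs a measure. Bond orders are Wiberg bond orders in the IAO basis, at B3LYP-D3(BJ)/def2-SVP.

Start with path 2. Its saddle point shows C2-C4 at 2.55 Å and C8-C3 at 2.57 Å at the transition state of path 2. How far have those two bonds come? C2-C4 has covered 17% of the way to its product bond order, and C8-C3 has covered 17% of the way to its product bond order. Now the energy, and with it the convention: unless the sentence names something else, read every energy as electronic energy at ωB97M-V/def2-TZVP on geometries from B3LYP-D3(BJ)/def2-SVP in the gas phase and every barrier as measured from the separated molecules. The calculation gives a barrier of -2.4 kcal/mol in electronic energy above the separated molecules at ωB97M-V/def2-TZVP//B3LYP-D3(BJ)/def2-SVP in the gas phase on path 2. Watch the sign on that number.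

Path 4 brings in the other pairing, and its saddle point shows C2-C3 at 2.53 Å and C8-C4 at 2.60 Å at the transition state of path 4. C2-C3 has covered 14% of the way to its product bond order, and C8-C4 has covered 15% of the way to its product bond order. For the energy you get a barrier of -2.8 kcal/mol in electronic energy above the separated molecules at ωB97M-V/def2-TZVP//B3LYP-D3(BJ)/def2-SVP in the gas phase on path 4.

Path 1 is the endo counterpart of path 2. Its optimised saddle point has C2-C4 at 2.58 Å and C8-C3 at 2.46 Å at the transition state of path 1. C2-C4 has covered 20% of the way to its product bond order, and C8-C3 has covered 21% of the way to its product bond order. The energy comes to a barrier of -1.8 kcal/mol in electronic energy above the separated molecules at ωB97M-V/def2-TZVP//B3LYP-D3(BJ)/def2-SVP in the gas phase on path 1.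

Path 3 is the endo counterpart of path 4, with C2-C3 at 2.53 Å and C8-C4 at 2.49 Å at the transition state of path 3. C2-C3 has covered 18% of the way to its product bond order, and C8-C4 has covered 21% of the way to its product bond order. Its energy is a barrier of -2.9 kcal/mol in electronic energy above the separated molecules at ωB97M-V/def2-TZVP//B3LYP-D3(BJ)/def2-SVP in the gas phase on path 3.

So what do the four barriers say? Lay path 3 beside path 4: the barrier in electronic energy above the separated molecules at ωB97M-V/def2-TZVP//B3LYP-D3(BJ)/def2-SVP in the gas phase of path 3 and that of path 4 lie 0.1 kcal/mol apart, which counts as about the same. Path 3 and path 4 lie too close to name a winner. Across the whole set you have a range of 1.1 kcal/mol between the lowest and the highest value of the barrier in electronic energy above the separated molecules at ωB97M-V/def2-TZVP//B3LYP-D3(BJ)/def2-SVP in the gas phase in the series. Where does path 2 stand beside path 3? The barrier in electronic energy above the separated molecules at ωB97M-V/def2-TZVP//B3LYP-D3(BJ)/def2-SVP in the gas phase on path 3, -2.9 kcal/mol, and that on path 2, -2.4 kcal/mol, are about the same. And path 1? The barrier in electronic energy above the separated molecules at ωB97M-V/def2-TZVP//B3LYP-D3(BJ)/def2-SVP in the gas phase on path 3, -2.9 kcal/mol, is lower than that on path 1, -1.8 kcal/mol.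

Now the geometry, one question at a time. Which new bond is the shorter one in each exo transition state? C2-C4 at the transition state of path 2, 2.55 Å, and C8-C3, 2.57 Å, are about the same, and C8-C4 at the transition state of path 4, 2.60 Å, is longer than C2-C3, 2.53 Å. And in the endo transition states? C8-C3 at the transition state of path 1, 2.46 Å, is shorter than C2-C4, 2.58 Å, and C8-C4 at the transition state of path 3, 2.49 Å, is shorter than C2-C3, 2.53 Å.

Do the bond orders separate the two new bonds? C2-C4 and C8-C3 are about equally far along at the transition state of path 2, and at the transition state of path 4, C8-C4 and C2-C3 are about equally far along. For the endo couple, C8-C3 and C2-C4 are about equally far along at the transition state of path 1, and C8-C4 and C2-C3 are about equally far along at the transition state of path 3. Where along the way do these saddle points stand? The transition state is early in all four paths.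

Last, turn to the products: what reaction energy does each path come to? In rising order of the reaction energy in electronic energy between the separate, relaxed molecules of the two sides at ωB97M-V/def2-TZVP//B3LYP-D3(BJ)/def2-SVP in the gas phase: path 2, -79.3 kcal/mol, and path 4, -79.3 kcal/mol, about the same; path 3, -77.9 kcal/mol, and path 1, -77.2 kcal/mol, about the same.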